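The question: what does the step `C[C:4]1=[CH:7][C@H:8](C)[C:5](=[O:3])[CH2:1]1>>C[C:4](/[CH:7]=[CH:8]\C)=[CH2:1].[C-:5]#[O+:3]` do to its bonds, and where does it stand in its class?

In the five-membered ring of `C[C:4]1=[CH:7][C@H:8](C)[C:5](=[O:3])[CH2:1]1`, the carbonyl carbon C5 is bonded to C8, which carries a methyl group and one hydrogen, and to C1, a methylene carbon. As drawn, from left to right, this step is a cheletropic loss of carbon monoxide from a cyclic ketone to a diene. C4 carries a methyl group and is doubly bonded to C7, which carries one hydrogen. The product side holds two molecules: the open-chain diene `[CH2:1]=[C:4](C)/[CH:7]=[CH:8]\C` and carbon monoxide `[C-:5]#[O+:3]`. C8-C5 breaks and C1-C5 breaks. C8-C7 rises to a double bond, and C4-C1 rises to a double bond. C7-C4 drops to a single bond. C5-O3 rises to a triple bond, with a formal negative charge on C5 and a formal positive charge on O3.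

The energies are electronic, in the gas phase; one set of geometries, optimised at B3LYP-D3(BJ)/def2-SVP, serves both levels; by reaction energy is meant the difference between the separate, relaxed molecules of the two sides. The reaction energy of this step is 28.7 kcal/mol at B3LYP/def2-SVP, 32.1 kcal/mol at B3LYP-D3(BJ)/def2-SVP: a shift of +3.4 kcal/mol. For this class (454 counted steps), shifts run from +2.7 kcal/mol to +4.2 kcal/mol in eight cases of ten, with a median of +3.7 kcal/mol; among those counted, this step lies inside that span. As to a further step of the class, its reaction energy at B3LYP/def2-SVP plus 3.7 kcal/mol stands for the one at B3LYP-D3(BJ)/def2-SVP, give or take 1.0 kcal/mol (how far that span reaches from its median); what the margin covers is the shift's spread among the counted steps, not the error of either level. Applied to this step, the rule turns 28.7 kcal/mol into 32.4 kcal/mol (plus 3.7 kcal/mol); at B3LYP-D3(BJ)/def2-SVP the calculation gives 32.1 kcal/mol; the difference, 0.3 kcal/mol, is inside the margin.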